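What sits on the reacting atoms of `c1ccc(C[C@H:4]([CH:3]=[CH2:1])[O:2][C:6]#[N:8])cc1`? C4 carries three things besides its hydrogen: a benzyl group, the oxygen O2 and the vinyl carbon C3. O2 in turn bears the cyano group, with C6 as its carbon and N8 as its nitrogen at the open end. C3 is doubly bonded to C1, a methylene end. The phenyl ring stands one carbon away from C4 and takes part in no bond change. So the chain from N8 through C6, O2, C4 and C3 to C1 has two open ends, and those two ends are the atoms that can meet.

Which bonds must change? N8-C1 forms and O2-C4 breaks. C6-O2 rises to a double bond and C4-C3 rises to a double bond. C3-C1 drops to a single bond, and N8-C6 drops to a double bond. The reacting atoms form a ring of six atoms at the transition state. The cyano group thus ends up as an isocyanate group on C1, and the double bond stands between C3 and C4.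

Where then is the fork? Both paths make and break the same bonds. They differ in the geometry of the double bond between C3 and C4, and they go by its name. The Z-alkene path is `c1ccc(C[C@H:4]([CH:3]=[CH2:1])[O:2][C:6]#[N:8])cc1>>c1ccc(C/[CH:4]=[CH:3]\[CH2:1][N:8]=[C:6]=[O:2])cc1`. The E-alkene path is drawn from the mirror image, `C=C[C@H](Cc1ccccc1)OC#N`, and leads to `O=C=NC/C=C/Cc1ccccc1`. The hand drawn is arbitrary, since either enantiomer can take either path.

What should tell the two apart? The forecaster pictured the six reacting atoms in a chair-like arrangement. It reasoned that the benzyl group on C4 would sit pseudo-equatorial on the way to the E-alkene and pseudo-axial on the way to the Z-alkene. The forecaster expected that the pseudo-axial benzyl group would press on the atoms across the ring. It thought that the pseudo-equatorial group would meet nothing. The forecaster reasoned that the E-alkene product would be the more relaxed alkene, and that part of this preference would be felt at the transition state already. The forecaster argued that the penalty of the pseudo-axial place would be somewhat reduced in this shift, but it thought that the penalty would remain. The forecaster expected that the E-alkene path would have the lower barrier, and it guessed a definite size for the gap.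

Barriers are counted from the reactant at its lowest located minimum; unless something else is named they are given in electronic energy, in the gas phase, at ωB97M-V/def2-TZVP//B3LYP-D3(BJ)/def2-SVP. On the order of the two barriers, the blind forecast that the E-alkene path would have the lower barrier holds: the barrier in electronic energy above the reactant at its lowest located minimum at ωB97M-V/def2-TZVP//B3LYP-D3(BJ)/def2-SVP in the gas phase on the E-alkene path, 18.2 kcal/mol, is lower than that on the Z-alkene path, 20.1 kcal/mol. The blind forecast of 2.0 kcal/mol for the gap by which the E-alkene path would lie below the other, both barriers taken in electronic energy above the reactant at its lowest located minimum at ωB97M-V/def2-TZVP//B3LYP-D3(BJ)/def2-SVP in the gas phase, came out 0.1 kcal/mol too large, which counts as a hit.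

Now the saddle points themselves. By bond order is meant the Wiberg bond order in the IAO basis, at B3LYP-D3(BJ)/def2-SVP. How far along the path does each one stand? The transition state is early in both paths.

Next, the forming bond and the breaking bond are set against each other within each path. At the Z-alkene transition state, N8-C1 is less advanced than O2-C4, and O2-C4 is further along than N8-C1 at the E-alkene transition state. Across the two paths, the two paths are about the same in the N8-C1 distance, the O2-C4 distance, the share of its change in bond order that N8-C1 has made and the share of its change in bond order that O2-C4 has made, all at the transition state.

What do the two barriers say about the fork? The E-alkene path is favoured over the Z-alkene path, of the paths computed. In numbers, the barrier in electronic energy above the reactant at its lowest located minimum at ωB97M-V/def2-TZVP//B3LYP-D3(BJ)/def2-SVP in the gas phase of the E-alkene path lies 1.9 kcal/mol below that of the Z-alkene path.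

What of the products? The two alkenes differ in the geometry of one double bond. The reaction energy in electronic energy between the separate, relaxed molecules of the two sides at ωB97M-V/def2-TZVP//B3LYP-D3(BJ)/def2-SVP in the gas phase on the Z-alkene path, -23.5 kcal/mol, and that on the E-alkene path, -24.4 kcal/mol, are about the same.

With the method behind the geometries, the barrier in electronic energy above the reactant at its lowest located minimum at B3LYP-D3(BJ)/def2-SVP in the gas phase on the Z-alkene path, 15.2 kcal/mol, is higher than that on the E-alkene path, 13.6 kcal/mol.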